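Start with what the drawing can vouch for: `CCC(=O)[C:4]#[N+:1][S-:8].C1COC([C:9]#[N:5])O1>>CCC(=O)[c:4]1[n:1][s:8][c:9](C2OCCO2)[n:5]1`. C4 bears the carbonyl group of an ethyl ketone, N1 stands between C4 and S8, and the formal charges sit on N1, positive, and S8, negative. C9 carries a five-membered ring with two oxygen atoms, while N5 is the bare end of the cyano group.

As drawn, from left to right, this step is a 1,3-dipolar cycloaddition of a nitrile sulfide to a cyano group.

Partner A is `CCC(=O)[C:4]#[N+:1][S-:8]`, which bears N1, C4 and S8, and partner B is `[N:5]#[C:9]C1OCCO1`, which bears N5 and C9. Two bonds form, C4-N5 and S8-C9. Two yardsticks are needed for what follows: the bond orders are of Wiberg's kind, in the IAO basis and the charges are IAO charges, at B3LYP-D3(BJ)/def2-SVP.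

Does one new bond run ahead of the other at the saddle point, or do they advance in step? And how far has either come? Distances are the place to begin. The optimised saddle point, with a single imaginary frequency of 272i cm-1, has 2.16 Å for C4-N5 and 2.55 Å for S8-C9 at the transition state. The finished ring has a C4-N5 distance of 1.38 Å at the product end of the path and an S8-C9 distance of 1.74 Å.

What do the bond orders add? The calculation has a C4-N5 bond order of 0.25 at the transition state and an S8-C9 bond order of 0.26. In terms of progress, C4-N5 has made 20% of its change in bond order, and S8-C9 has made 22% of its change in bond order. At the transition state, S8-C9 and C4-N5 are about equally far along. This is an early transition state, and along the path the bonds change in one stage.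

Which way does charge move between the partners? Here partner A has given up 0.09 e of charge at the transition state, and partner B has taken up 0.09 e of charge at the transition state.

Energies come next, and what follows is electronic energy at ωB97M-V/def2-TZVP on geometries from B3LYP-D3(BJ)/def2-SVP in the gas phase, with each barrier counted from the separated molecules, wherever nothing else is named. What does it cost to bend each partner into shape? The answer is that the electronic distortion energy of partner B at B3LYP-D3(BJ)/def2-SVP in the gas phase, 5.9 kcal/mol, is smaller than that of partner A, 15.0 kcal/mol. What do the distorted partners get back from each other? Between them the calculation finds an electronic interaction energy of -19.5 kcal/mol between the two distorted partners at the transition state at B3LYP-D3(BJ)/def2-SVP in the gas phase.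

How high is the climb, then? The saddle point stands at a barrier of 4.8 kcal/mol above the separated molecules, in electronic energy at ωB97M-V/def2-TZVP//B3LYP-D3(BJ)/def2-SVP in the gas phase. And where does the step end? It closes with a reaction energy that comes to -62.2 kcal/mol between the separate, relaxed molecules of the two sides, in electronic energy at ωB97M-V/def2-TZVP//B3LYP-D3(BJ)/def2-SVP in the gas phase.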